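What could the forecaster see, and what not? It had the two drawn structures, the list of bonds that change, and the method; it had no number of the calculation. The starting ring is `C[c:5]1[n:1][c:6](N)[n:7](C)[c:3]1C`, five atoms in which C6 carries the amino group and N7 a methyl group. The product is `C[C:5]1(/[C:3](C)=[N:7]/C)[N:1]=[C:6]1N`, a ring of three atoms made of C5, N1 and C6, with an open arm hanging from C5. Reading one drawing against the other, C6-C5 forms and N7-C6 breaks. C5 ends with four single bonds, one of them to its methyl group. The reacting atoms C5, C3, N7 and C6 make up a ring of four.

What did the forecaster make of this? The forecaster reasoned that the step has to give up the stability of the delocalised five-membered ring while it builds a small unsaturated ring. It thought that the amino group would help only somewhat and that the methyl groups would be spectators. The forecaster concluded that the product should lie high above the reactant, and that the transition state should therefore look like the product. It expected N7-C6 to be largely severed there and C6-C5 to be substantially made. From the same costs the forecaster inferred that the barrier should be very large.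

What has to be known to test this? The geometry of the saddle point comes before anything else. The calculation gives 1.83 Å for C6-C5 and 2.14 Å for N7-C6 at the transition state. For a scale, it puts N7-C6 at 1.37 Å at the reactant end of the path, and it puts C6-C5 at 1.44 Å at the product end of the path. Is this truly a saddle point of the right motion? The calculation finds a single imaginary frequency of 503i cm-1, and of the stretching of the two forming and breaking bonds in the imaginary mode, C6-C5 makes up 85%.

Lengths alone do not say how far a bond has changed, and a second measure is needed; by bond order is meant the Wiberg bond order in the IAO basis, by charge the IAO charge. On that measure the calculation gives a bond order of 0.42 for C6-C5 at the transition state and a bond order of 0.26 for N7-C6. In terms of progress, N7-C6 has made 79% of its change in bond order, while C6-C5 has made 43% of its change in bond order. As for the sequence, along the path N7-C6 changes before C6-C5, and the path has a single stage. Where does the charge go as N7 is released? The calculation gives -0.11 e on N7 at the reactant end of the path and -0.36 e on N7 at the transition state.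

Now the heights, and a convention is needed for them: energies are given in electronic energy at B3LYP-D3(BJ)/def2-SVP in the gas phase, unless something else is named, and a barrier is counted from the minimum at the reactant end of the path. The calculation gives a reaction energy of 56.2 kcal/mol in electronic energy between the minima at the two ends of the path at B3LYP-D3(BJ)/def2-SVP in the gas phase. The climb to the saddle point comes out as a 92.5 kcal/mol barrier in electronic energy above the minimum at the reactant end of the path at B3LYP-D3(BJ)/def2-SVP in the gas phase.

That leaves the verdicts, item by item. On the new bond: the blind forecast of 1.85 Å for C6-C5 at the transition state came out 0.02 Å too long, which counts as a hit. On the bond that opens: the forecast of 2.00 Å for N7-C6 came out 0.14 Å too short, which counts as a hit. On the position of the saddle point along the path: the blind forecast that the transition state would be late holds: this is a late transition state. On the height: the blind forecast of 76.0 kcal/mol for the barrier in electronic energy above the minimum at the reactant end of the path at B3LYP-D3(BJ)/def2-SVP in the gas phase came out 16.5 kcal/mol too low.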